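In the diene `F[C:5]([CH:4]=[CH2:6])=[CH2:3]` a fluorine atom sits on C5, an inner carbon bonded to C3 and C4, and C3 and C6 are the two methylene ends. In the aldehyde `c1cncc(C[CH:2]=[O:8])c1` the carbonyl carbon C2 bears one hydrogen and a methylene group leading to a pyridine ring. The reaction as drawn is `F[C:5]([CH:4]=[CH2:6])=[CH2:3].c1cncc(C[CH:2]=[O:8])c1>>F[C:5]1=[CH:4][CH2:6][O:8][C@@H:2](Cc2cccnc2)[CH2:3]1`.

As drawn, from left to right, this step is a hetero-Diels-Alder reaction of a diene with a heterodienophile.

Two bonds form, C3-C2 and C6-O8, and a ring of six atoms closes in the product. C5-C4 rises to a double bond, C3-C5 drops to a single bond, C4-C6 drops to a single bond and C2-O8 drops to a single bond. The fluorine stays on C5.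

The forecaster judged the pyridylmethyl group a bystander and the carbonyl a middling electrophile. An unactivated aldehyde should be a poor partner for a simple diene, and the barrier should stand above that of an activated carbon-carbon dienophile. The forecaster reasoned that two pi bonds becoming two sigma bonds should make the step exothermic. It thought the strong carbonyl pi bond would keep the energy release below that of the all-carbon case.

The setting, unless another is named: electronic energy, ωB97M-V/def2-TZVP//B3LYP-D3(BJ)/def2-SVP, the gas phase, with a barrier measured from the separated molecules. At the transition state the reacting atoms form a ring of six atoms, in an endo arrangement. The calculation finds a barrier of 22.5 kcal/mol at ωB97M-V/def2-TZVP//B3LYP-D3(BJ)/def2-SVP in the gas phase, in electronic energy, above the separated molecules. The blind forecast of 28.0 kcal/mol for the barrier in electronic energy above the separated molecules at ωB97M-V/def2-TZVP//B3LYP-D3(BJ)/def2-SVP in the gas phase was 5.5 kcal/mol too high.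

A second starting point for the same saddle point gives a barrier of 25.3 kcal/mol at ωB97M-V/def2-TZVP//B3LYP-D3(BJ)/def2-SVP in the gas phase, in electronic energy, above the complex of the two partners. The distance between the two zeros appears again at the level of the geometries. Counted from the complex of the two partners the barrier in electronic energy at B3LYP-D3(BJ)/def2-SVP in the gas phase is 5.2 kcal/mol higher than counted from the separated molecules. The depth of the complex is no sharp number here: in a double-zeta basis close partners borrow each other's basis functions, and that lowers both the complex and the transition state by a few kcal/mol against the separated molecules.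

The level of theory comes next. With the saddle point and the minima on both sides kept as optimised at B3LYP-D3(BJ)/def2-SVP, the barrier in electronic energy above the separated molecules in the gas phase comes to 16.3 kcal/mol at B3LYP-D3(BJ)/def2-SVP, 24.3 kcal/mol at B3LYP/6-31G(d), 21.0 kcal/mol at B3LYP-D3(BJ)/def2-TZVP, 21.3 kcal/mol at M06-2X/6-311+G(d,p) and 22.5 kcal/mol at ωB97M-V/def2-TZVP. Taken one by one, with B3LYP-D3(BJ)/def2-SVP as the reference, B3LYP/6-31G(d)//B3LYP-D3(BJ)/def2-SVP gives a barrier, counted from the separated molecules, that is 8.0 kcal/mol higher, in electronic energy in the gas phase. Next, with B3LYP-D3(BJ)/def2-SVP as the reference, B3LYP-D3(BJ)/def2-TZVP//B3LYP-D3(BJ)/def2-SVP gives a barrier, counted from the separated molecules, that is 4.7 kcal/mol higher, in electronic energy in the gas phase. Last among the levels, with B3LYP-D3(BJ)/def2-SVP as the reference, M06-2X/6-311+G(d,p)//B3LYP-D3(BJ)/def2-SVP gives a barrier, counted from the separated molecules, that is 5.0 kcal/mol higher, in electronic energy in the gas phase.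

The medium is varied at the end. The barrier, counted from the separated molecules, rises by 1.5 kcal/mol on the way from the gas phase into a conductor-like polarizable continuum model of acetonitrile, at B3LYP-D3(BJ)/def2-SVP, in electronic energy, and the barrier, counted from the separated molecules, rises by 1.2 kcal/mol on the way from the gas phase into the SMD (solvation model based on density) continuum model of acetonitrile, at B3LYP-D3(BJ)/def2-SVP, in electronic energy. The barrier, counted from the separated molecules, moves by 0.8 kcal/mol on the way from the gas phase into a conductor-like polarizable continuum model of toluene, at B3LYP-D3(BJ)/def2-SVP, in electronic energy: the two values count as about the same, and the barrier, counted from the separated molecules, moves by 0.9 kcal/mol on the way from the gas phase into the SMD (solvation model based on density) continuum model of toluene, at B3LYP-D3(BJ)/def2-SVP, in electronic energy: the two values count as about the same.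

The step ends in the ring `FC1=CCO[C@@H](Cc2cccnc2)C1`. The calculation gives a -29.0 kcal/mol reaction energy at ωB97M-V/def2-TZVP//B3LYP-D3(BJ)/def2-SVP in the gas phase, in electronic energy, between the separate, relaxed molecules of the two sides. The blind forecast of -26.0 kcal/mol for the reaction energy in electronic energy between the separate, relaxed molecules of the two sides at ωB97M-V/def2-TZVP//B3LYP-D3(BJ)/def2-SVP in the gas phase was 3.0 kcal/mol too high. The path itself shows a -24.1 kcal/mol reaction energy at ωB97M-V/def2-TZVP//B3LYP-D3(BJ)/def2-SVP in the gas phase, in electronic energy, between the minima at the two ends of the path. Another level returns a -21.5 kcal/mol reaction energy at B3LYP-D3(BJ)/def2-SVP in the gas phase, in electronic energy, between the minima at the two ends of the path.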